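Bonds to make in `COC(=O)[N:1]=[N+:8]=[N-:5].C[C:6]([N+](=O)[O-])=[CH2:7]>>COC(=O)[N:1]1[N:8]=[N:5][C@:6](C)([N+](=O)[O-])[CH2:7]1`: N1-C7 and N5-C6. Nothing is drawn as broken outright, but C7-C6 drops to a single bond, and N1-N8 drops to a single bond as well. C7 is the methylene end of the alkene, and C6 carries the methyl and the nitro group. N1 carries the methoxycarbonyl group, and N5 is the terminal nitrogen of the azide. Reading round the product, N1, N8, N5, C6 and C7 make a ring of five atoms, and C6 ends with four different neighbours.

The step drawn here, read from left to right, is a 1,3-dipolar cycloaddition of an azide to an alkene.

What I want to pin down for later: how high is this saddle point, what exactly do I mean by "the barrier" of it, and how does that number move as I change the kind of energy? One saddle point, several correct numbers, and I want each of them labelled.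

Convention for these notes: unless something else is named, barriers are counted from the separated molecules and given in electronic energy, in the gas phase, at ωB97M-V/def2-TZVP//B3LYP-D3(BJ)/def2-SVP. On that footing the calculation gives a 19.5 kcal/mol barrier at ωB97M-V/def2-TZVP//B3LYP-D3(BJ)/def2-SVP in the gas phase, in electronic energy, above the separated molecules.

Does zero-point energy move that number? Next comes a 20.4 kcal/mol barrier at ωB97M-V/def2-TZVP//B3LYP-D3(BJ)/def2-SVP in the gas phase, in electronic energy with zero-point energy, above the separated molecules. Going from electronic energy to electronic energy with zero-point energy at B3LYP-D3(BJ)/def2-SVP in the gas phase moves the barrier, counted from the separated molecules, by 0.9 kcal/mol: the two values count as about the same.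

And enthalpy? For this kind the climb comes out as a 20.1 kcal/mol barrier at ωB97M-V/def2-TZVP//B3LYP-D3(BJ)/def2-SVP in the gas phase, in enthalpy, above the separated molecules. Going from electronic energy to enthalpy at B3LYP-D3(BJ)/def2-SVP in the gas phase moves the barrier, counted from the separated molecules, by 0.6 kcal/mol: the two values count as about the same.

Free energy needs care in my notes: every time I quote one, I have to write down the treatment of the low modes and the standard state with it. Start with a 32.8 kcal/mol barrier at ωB97M-V/def2-TZVP//B3LYP-D3(BJ)/def2-SVP in the gas phase, in free energy (harmonic, 1 atm), above the separated molecules. Going from electronic energy to free energy (harmonic, 1 atm) at B3LYP-D3(BJ)/def2-SVP in the gas phase raises the barrier, counted from the separated molecules, by 13.3 kcal/mol. Swapping the treatment of the low modes brings a 33.7 kcal/mol barrier at ωB97M-V/def2-TZVP//B3LYP-D3(BJ)/def2-SVP in the gas phase, in free energy (low modes after Grimme, 1 atm), above the separated molecules.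

The standard state of a free energy is the reference amount at which each species is counted: a fixed pressure for a gas, a fixed concentration for dissolved species. Switching that reference brings a 30.9 kcal/mol barrier at ωB97M-V/def2-TZVP//B3LYP-D3(BJ)/def2-SVP in the gas phase, in free energy (harmonic, 1 M), above the separated molecules. With the Grimme treatment back in place, the entry reads as a 31.8 kcal/mol barrier at ωB97M-V/def2-TZVP//B3LYP-D3(BJ)/def2-SVP in the gas phase, in free energy (low modes after Grimme, 1 M), above the separated molecules. Going from electronic energy to free energy (low modes after Grimme, 1 M) at B3LYP-D3(BJ)/def2-SVP in the gas phase raises the barrier, counted from the separated molecules, by 12.3 kcal/mol.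

Where does all this lead once the ring is closed? The step ends with a -15.8 kcal/mol reaction energy at B3LYP-D3(BJ)/def2-SVP in the gas phase, in electronic energy, between the minima at the two ends of the path. The path closes with a -20.7 kcal/mol reaction energy at ωB97M-V/def2-TZVP//B3LYP-D3(BJ)/def2-SVP in the gas phase, in electronic energy, between the minima at the two ends of the path.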